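`CO[C:7]1=[N:9][C@H:8]([N+](=O)[O-])[CH2:1]1`

As drawn, a methoxy group sits on C7 and a nitro group on C8, and these two carbons are each bonded to both N9 and C1. C7 carries the methoxy oxygen and a double bond to N9. C8 carries the nitro nitrogen and one hydrogen, and it is the one stereocentre of the molecule as drawn. C1 is a methylene carbon with two hydrogens and no other group. N9 carries no substituent. The reactant, `COC1=N[C@H]([N+](=O)[O-])C1`, is a four-membered ring of three carbons and one nitrogen. With labels on the reacting atoms, the whole change reads `CO[C:7]1=[N:9][C@H:8]([N+](=O)[O-])[CH2:1]1>>CO[C:7](/[N:9]=[CH:8]/[N+](=O)[O-])=[CH2:1]`. In this step C1-C8 breaks, C1-C7 rises to a double bond, N9-C8 rises to a double bond, and C7-N9 drops to a single bond. Only one bond is cut; the other three changes are changes of order between atoms that are already bonded to each other. The product, `[CH2:1]=[C:7](/[N:9]=[CH:8]/[N+](=O)[O-])OC`, contains no ring and is an open chain running from C1 through C7 and N9 to C8. C1 is now a terminal methylene carbon, still with its two hydrogens. The methoxy group stays on C7, which stands between C1 and N9. The nitro group stays on C8, which keeps its one hydrogen and now forms the other end of the chain. The stereocentre at C8 is gone in the product. N9 still has the methoxy-bearing carbon on one side and the nitro-bearing carbon on the other. Reactant and product contain the same atoms, so the step is the isomerisation of a single molecule.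

As drawn, this reaction is a four-electron ring opening of a 1-azetine; a card of that class is counted over 41 such reactions that we have computed ourselves, each with a path that joins its two ends; all of them are computed here along the path that forms the new carbon-nitrogen double bond in the (E) form, and start from a 2-methoxy-1-azetine with a group at position 4. At ωB97M-V/def2-TZVP//B3LYP-D3(BJ)/def2-SVP in the gas phase, all energies are electronic; a barrier counts from the minimum at the reactant end of the path. From 27.7 kcal/mol to 38.9 kcal/mol run the middle eight tenths of the card's barriers; the median of all is 34.8 kcal/mol. With each member left out in turn, the median of the others misses its barrier by 2.9 kcal/mol on the mean and comes within two kcal/mol for 54% of them. Left out in its turn, this reaction is given 34.8 kcal/mol. Computed for this reaction itself, the barrier is 42.3 kcal/mol. That lies over the upper end of the span of the card's middle eight tenths. The estimate missed by 7.5 kcal/mol, too low; that is larger than the card's mean error of 2.9 kcal/mol. At the saddle point, for C1-C8 the card's middle eight tenths run from 2.12 Å to 2.17 Å, the card's estimate is 2.16 Å, the calculated length 2.17 Å. The saddle point is central, judged by how far the bond changes have come.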